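In `CC(=O)[C:8]#[N+:9][O-:3].C[C:6]#[C:4]Br>>CC(=O)[c:8]1[n:9][o:3][c:6](C)[c:4]1Br` you have two bonds to make, C8-C4 and O3-C6. As drawn, from left to right, this step is a 1,3-dipolar cycloaddition of a nitrile oxide to an alkyne. What has to be broken? Look for a pair of atoms bonded on the left and apart on the right, and you find none. What do you find instead? C8-N9 and C4-C6, triple bonds on the left, stand as ring bonds on the right. Now meet the molecules. `CC(=O)[C:8]#[N+:9][O-:3]` is the nitrile oxide: C8 carries an acetyl group, N9 has a formal positive charge and O3, bonded to N9, a formal negative one. `C[C:6]#[C:4]Br` is the alkyne, with a methyl group on C6 and a bromine atom on C4. Which end meets which? The labels tell you: the acetyl-bearing carbon joins the bromine-bearing carbon, and the oxygen joins the methyl-bearing carbon. The product, `CC(=O)[c:8]1[n:9][o:3][c:6](C)[c:4]1Br`, is an isoxazole: a ring of five atoms that runs C8, N9, O3, C6, C4 and back to C8. Neither N9 nor O3 has a formal charge there.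

By reaction energy is meant the difference between the separate, relaxed molecules of the two sides; both levels are run on one set of geometries, from B3LYP-D3(BJ)/def2-SVP; the comparison is of electronic energies in the gas phase. At M06-2X/def2-TZVP this step's reaction energy is -84.8 kcal/mol; at ωB97M-V/def2-TZVP it is -89.9 kcal/mol: a shift of -5.1 kcal/mol. Among the 231 steps counted for this class, the median shift is -4.8 kcal/mol and eight of ten fall between -5.4 kcal/mol and -3.9 kcal/mol; among those counted, this step lies inside that span. With a further step of this class in hand, the estimate of the reaction energy at ωB97M-V/def2-TZVP is the value at M06-2X/def2-TZVP less 4.8 kcal/mol, allowing 0.9 kcal/mol, as far as that span reaches from the median; the margin is on the shift between the two levels alone, not on how accurate either level is. This step by the rule: -84.8 kcal/mol less 4.8 kcal/mol comes to -89.6 kcal/mol; the value computed at ωB97M-V/def2-TZVP is -89.9 kcal/mol, a gap of 0.3 kcal/mol, inside the margin.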